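The question is how high the barrier of the step `CC(C)O[C:7]1=[CH:5][C:6](C)(C)[S:1][CH:3]=[CH:2]1>>CC(C)O/[C:7]([CH:5]=[C:6](C)C)=[CH:2]/[CH:3]=[S:1]` is at each level of theory at hand, and how far those numbers lie apart.

S1-C6 breaks, and no two atoms that were unbonded become bonded. S1-C3, C6-C5 and C7-C2 each rise to a double bond, while C5-C7 and C2-C3 each drop to a single bond. The ring of the reactant has six members, with sulfur bonded to C3 and to C6. C5-C7 and C2-C3 are its two double bonds, linked through C7-C2. Their outer atoms, C5 and C3, are the neighbours of C6 and S1, the two atoms of the breaking bond. C6 carries two methyl groups and C7 carries the isopropoxy group, and both groups stay on those atoms in the product. That product is an open chain, with S1 and C3 at one end and C6 with its methyl groups at the other. As drawn, from left to right, this step is a six-electron ring opening of a 2H-thiopyran, in which the bond from sulfur to the saturated ring carbon breaks, to an open-chain thiocarbonyl compound with a cis middle double bond.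

The saddle point and the minima on both sides were optimised at B3LYP-D3(BJ)/def2-SVP, and every other level here is a single point on those geometries. What does each other level do to the barrier, in which direction and by how much? What is the barrier at each level? And what is the reaction energy at each? What follows is electronic energy at B3LYP-D3(BJ)/def2-SVP in the gas phase wherever nothing else is named, with each barrier counted from the reactant at its lowest located minimum.

The shifts come now, and the first level on the way keeps the basis set of the geometry's own level. Set against B3LYP-D3(BJ)/def2-SVP, B3LYP/def2-SVP//B3LYP-D3(BJ)/def2-SVP moves the barrier, counted from the reactant at its lowest located minimum, by 0.2 kcal/mol, which counts as about the same, both in electronic energy in the gas phase. The next level changes the basis set alone. Set against B3LYP-D3(BJ)/def2-SVP, B3LYP-D3(BJ)/def2-TZVP//B3LYP-D3(BJ)/def2-SVP moves the barrier, counted from the reactant at its lowest located minimum, by 0.3 kcal/mol, which counts as about the same, both in electronic energy in the gas phase. The remaining level changes both functional and basis set. Set against B3LYP-D3(BJ)/def2-SVP, ωB97X-D/def2-TZVP//B3LYP-D3(BJ)/def2-SVP raises the barrier, counted from the reactant at its lowest located minimum, by 6.9 kcal/mol, both in electronic energy in the gas phase.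

Now the barriers themselves, with the levels in the same sequence. Breaking open the ring costs an 18.2 kcal/mol barrier in electronic energy above the reactant at its lowest located minimum at B3LYP-D3(BJ)/def2-SVP in the gas phase. Leaving the basis set as it was, the calculation gives an 18.0 kcal/mol barrier in electronic energy above the reactant at its lowest located minimum at B3LYP/def2-SVP//B3LYP-D3(BJ)/def2-SVP in the gas phase. Next in the sequence stands an 18.5 kcal/mol barrier in electronic energy above the reactant at its lowest located minimum at B3LYP-D3(BJ)/def2-TZVP//B3LYP-D3(BJ)/def2-SVP in the gas phase. The final entry for the saddle point is a 25.1 kcal/mol barrier in electronic energy above the reactant at its lowest located minimum at ωB97X-D/def2-TZVP//B3LYP-D3(BJ)/def2-SVP in the gas phase.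

The open chain remains to be placed against the ring, level by level. The step carries a 9.6 kcal/mol reaction energy in electronic energy between the reactant and the product, each at its lowest located minimum at B3LYP-D3(BJ)/def2-SVP in the gas phase. Then comes a 6.9 kcal/mol reaction energy in electronic energy between the reactant and the product, each at its lowest located minimum at B3LYP/def2-SVP//B3LYP-D3(BJ)/def2-SVP in the gas phase. The sequence goes on with an 8.1 kcal/mol reaction energy in electronic energy between the reactant and the product, each at its lowest located minimum at B3LYP-D3(BJ)/def2-TZVP//B3LYP-D3(BJ)/def2-SVP in the gas phase. It closes with an 11.2 kcal/mol reaction energy in electronic energy between the reactant and the product, each at its lowest located minimum at ωB97X-D/def2-TZVP//B3LYP-D3(BJ)/def2-SVP in the gas phase.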